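`COC(=O)[C:9]1=[C:1](c2ccccn2)[C@H:7]2O[C@@H:4]1[CH:8]=[CH:3]2`

A methyl ester group sits on C9 and a pyridine ring, bound through the carbon next to its nitrogen, sits on C1, and these two carbons share a double bond in the reactant `COC(=O)[C:9]1=[C:1](c2ccccn2)[C@H:7]2O[C@@H:4]1[CH:8]=[CH:3]2`. C9 is bonded to C4 and C1 to C7. C4 and C7 each carry one hydrogen, and one oxygen bridges them. C4 is also bonded to C8 and C7 to C3, while C8 and C3 share a further double bond. The product side holds the alkyne `COC(=O)[C:9]#[C:1]c1ccccn1` and the furan `o1[cH:7][cH:3][cH:8][cH:4]1`. As drawn, from left to right, this step is a retro-Diels-Alder loss of an alkyne from a 7-oxanorbornadiene to a furan. One molecule on the left gives two on the right, and every atom of the reactant appears in one of them. The two bonds that join the fragments are gone on the product side: C7-C1 breaks and C4-C9 breaks. No pair of atoms unbonded in the reactant is bonded in the products, and the new bonding lies in the bonds that change their drawn order. C9-C1 rises to a triple bond, and each of these two carbons now has one other bonded partner, the ester carbon for C9 and a pyridine carbon for C1. The furan is a five-membered ring of one oxygen and four carbons. In it, C7-C3 rises to a double bond, C8-C4 rises to a double bond, and C3-C8 drops to a single bond. The bridging oxygen becomes the ring oxygen, flanked by C7 and C4. The geometries come from B3LYP-D3(BJ)/def2-SVP and stay the same at both levels; reaction energies are differences between the separate, relaxed molecules of the two sides; the comparison is of electronic energies in the gas phase. From M06-2X/def2-TZVP to ωB97M-V/def2-TZVP this step's reaction energy goes from 19.0 kcal/mol to 24.0 kcal/mol, a shift of +5.0 kcal/mol. In this class, with 242 steps counted, the same change of level shifts the reaction energy by +4.5 kcal/mol in the median, by +3.7 kcal/mol to +5.5 kcal/mol in eight of ten; this step is among those counted and lies inside that span. For a further step of this class, the class's rule gives its reaction energy at ωB97M-V/def2-TZVP as the one at M06-2X/def2-TZVP plus 4.5 kcal/mol; the margin is 1.0 kcal/mol (how far the span above reaches from its median); it is the shift's spread that the margin measures: how near either level comes to the true value is another matter. For this step the rule yields 19.0 kcal/mol plus 4.5 kcal/mol, that is 23.5 kcal/mol, against 24.0 kcal/mol at ωB97M-V/def2-TZVP; the difference, 0.5 kcal/mol, is inside the margin.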